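`C[N+:2](=[CH2:4])[CH2-:3].C[C:7]#[C:6]CC#N>>C[N:2]1[CH2:4][C:7](C)=[C:6](CC#N)[CH2:3]1`

`C/[N+:2]([CH2-:3])=[CH:4]\[C:5](C)=O.C[C:7]#[C:6]CC#N>>C[N:2]1[CH2:3][C:6](CC#N)=[C:7](C)[C@@H:4]1[C:5](C)=O`

The pair shown is made of two reactions of a single class: each time, from left to right as drawn, a 1,3-dipolar cycloaddition of an azomethine ylide to an alkyne.

Both the hydrogen member and the acetyl member have the same alkyne on the left-hand side: C7 carries a methyl group and C6 a cyanomethyl group. The second molecule on the left-hand side of each member is an azomethine ylide with a positive formal charge on N2, a negative formal charge on the methylene end C3, and a double bond from N2 to C4. The right-hand side of each member is one molecule, a five-membered ring of N2, C3, C6, C7 and C4. That ring has two bonds absent from the left-hand side: C4-C7 and C3-C6. No bond between two atoms is gone. The triple bond C7-C6 of the left-hand side is a double bond on the right-hand side, the carbon-nitrogen double bond to C4 is a single bond there, and the formal charges are gone. The one group that is changed is on C4, an atom whose bonds change: on both sides, that place is taken by a hydrogen atom in the hydrogen member and by an acetyl group, joined through C5, in the acetyl member. On the right-hand side, C4 is the ring carbon between N2 and C7.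

The reaction energies compared are electronic ones, for the gas phase; at neither level is a structure relaxed again: reactants and products stand as optimised at B3LYP-D3(BJ)/def2-SVP; one definition serves both members: right-hand side less left-hand side, taken between the separate, relaxed molecules of the two sides; a difference of 1.0 kcal/mol or less is too close to call; above that, the lower reaction energy is the more negative or less positive one. The reaction energies at B3LYP-D3(BJ)/def2-SVP are -86.5 kcal/mol (the hydrogen member) and -71.9 kcal/mol (the acetyl member), so that the hydrogen member lies 14.6 kcal/mol lower. The hydrogen member's reaction energy at ωB97M-V/def2-TZVP amounts to -88.4 kcal/mol, the acetyl member's to -76.5 kcal/mol; the two differ by 11.9 kcal/mol, with the hydrogen member the lower. The difference, the acetyl member's reaction energy less the hydrogen member's, is what a formal exchange would cost or give: the acetyl member's reaction forwards together with the hydrogen member's backwards. From B3LYP-D3(BJ)/def2-SVP to ωB97M-V/def2-TZVP, -1.9 kcal/mol is the shift of the hydrogen member's reaction energy and -4.6 kcal/mol that of the acetyl member's; the difference reads +14.6 kcal/mol at B3LYP-D3(BJ)/def2-SVP and +11.9 kcal/mol at ωB97M-V/def2-TZVP and so changes by 2.7 kcal/mol. In this class, where 876 pairs of 582 reactions are counted, one reaction energy shifts by 3.6 kcal/mol and a pair's difference by 0.9 kcal/mol (median sizes); in eight pairs out of ten the difference changes by 2.0 kcal/mol at most; 763 pairs can be ranked at B3LYP-D3(BJ)/def2-SVP, and at ωB97M-V/def2-TZVP the ranking is unchanged in 737, reversed in 1 and lost, as too close, in 25; this pair is one of the pairs counted for the class. For one more pair from the class, the difference at B3LYP-D3(BJ)/def2-SVP is kept as the estimate at ωB97M-V/def2-TZVP, with 2.0 kcal/mol either way covering eight cases out of ten; the ranking is kept in 737 of 763 ranked pairs; a difference changes by 0.9 kcal/mol in the median, a reaction energy on its own shifts by 3.6 kcal/mol: at least twice as much; what is measured is the change of level, not the error of either level. Carried over unchanged, this pair's difference would be off by 2.7 kcal/mol, outside the 2.0 kcal/mol allowed; at B3LYP-D3(BJ)/def2-SVP as at ωB97M-V/def2-TZVP, the lower reaction energy belongs to the hydrogen member.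

How often such an estimate holds was counted on some computed cases of the class; for further cases it may hold less often.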